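The reactant side as drawn is a formate ester of cyclopropanol: a three-membered carbon ring whose oxygen-bearing carbon is linked through the ester oxygen to a formyl group, with two ring methylene carbons beside it. The labelled reaction is `O(C1[CH2:6][CH2:1]1)[CH:7]=[O:9]>>O(C1[CH:6]=[CH:1]1)[CH2:7][OH:9]`. Two hydrogens leave the ring and end on the formyl group: C6-H6 breaks, C1-H1 breaks, C7-H6 forms, O9-H1 forms.

The Wiberg bond orders (IAO basis, at B3LYP-D3(BJ)/def2-SVP) of the bonds that change, each at the reactant end of the path, at the transition state and at the product end: C7-H6 0.00, 0.40, 0.93; O9-H1 0.00, 0.69, 0.86; C6-H6 0.94, 0.51, 0.01; C1-H1 0.94, 0.16, 0.01; C6-C1 0.98, 1.34, 1.90; O9-C7 1.81, 1.19, 0.99.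

C1-H1 joins a ring methylene carbon to the hydrogen that ends on the carbonyl oxygen, and C7-H6 is the new bond from the formyl carbon to the hydrogen of the neighbouring ring carbon; in the calculation, at the transition state C1-H1, which breaks, has gone through 83% of its change in bond order, the most among the bonds that form or break, and C7-H6, which forms, through 43%, the least. Over the bonds that form or break (C7-H6, O9-H1, C6-H6 and C1-H1), and not over those that only change their order, the synchronicity at the transition state comes to 0.80; at 1 all of them would have gone through the same share of their change in bond order.

Again reactant end, transition state, product end of the path: the named atoms' IAO charges, at B3LYP-D3(BJ)/def2-SVP, in e: H6 0.16, 0.07, 0.09; C6 -0.28, -0.17, -0.17; C1 -0.28, -0.33, -0.16; H1 0.16, 0.31, 0.33; O9 -0.44, -0.44, -0.53; C7 0.40, 0.26, 0.15.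

C7 is the formyl carbon, held between the ester oxygen and the carbonyl oxygen O9, and on the way to the transition state C7 has become more negative by 0.14 e: the largest such shift among the named atoms. H1 starts on the ring carbon C1 and ends as the hydroxyl hydrogen on O9, and on the way to the transition state H1 has become more positive by 0.15 e: the largest such shift among the named atoms. Reactant end of the path, transition state, product end: in that order, the sum of the Wiberg orders of the changing bonds that end at one atom: C7 (C7-H6 and O9-C7): 1.81, 1.59, 1.92, the transition state's the lowest of the three; H1 (O9-H1 and C1-H1): 0.94, 0.85, 0.87, all three within 0.10 of each other.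

For this double hydrogen transfer from the cyclopropane ring to the formyl group, through a ring of six reacting atoms, the computed path has a barrier in electronic energy above the minimum at the reactant end of the path at ωB97M-V/def2-TZVP//B3LYP-D3(BJ)/def2-SVP in the gas phase that comes to 88.2 kcal/mol.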